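Bonds to make and break, labels as in `C[CH2:5][C@H:3](C=O)[N+:6](C)(C)[O-:1]>>C/[CH:5]=[CH:3]\C=O.C[N:6](C)[OH:1]`. The step drawn here, read from left to right, is a Cope elimination. H5-O1 forms; H5-C5 and C3-N6 break. The reactant is an amine oxide: N6 carries a formal plus charge, two methyl groups, C3, and O1 with a formal minus charge. C3 is a stereocentre bearing N6, C5, the aldehyde group and one hydrogen. C5 carries a methyl group, H5 and another hydrogen. H5 passes from C5 to O1, and N6 leaves C3. C5-C3 rises to a double bond. That gives the enal `C/[CH:5]=[CH:3]\C=O`, with its methyl and aldehyde groups cis across C5-C3 as drawn. The other product is the neutral hydroxylamine `C[N:6](C)[OH:1]`, with the former H5 on O1. Barriers are told in electronic energy, at B3LYP-D3(BJ)/def2-SVP; nothing was optimised in a solvent model: the gas-phase geometries are kept, and the energy in such a model is computed on them as they are; each barrier stands above the reactant at its lowest located minimum. This step's barrier is 11.9 kcal/mol in the gas phase and 17.2 kcal/mol in a conductor-like polarizable continuum model of acetonitrile, a shift of +5.3 kcal/mol with the change of medium. Looking at all 73 counted steps of this class, this change of medium moves the barrier by +4.5 kcal/mol in the median; +2.5 kcal/mol to +5.5 kcal/mol covers eight of ten steps; this step belongs to those counted and lies within that span. Where a further step of this class comes in, add 4.5 kcal/mol to its barrier in the gas phase to estimate the one in the conductor-like model of acetonitrile; the margin on that is 2.0 kcal/mol (so far does the span reach from its median); that margin is on the change of medium alone. On the present step 11.9 kcal/mol plus 4.5 kcal/mol comes out at 16.4 kcal/mol; the barrier computed in the conductor-like model of acetonitrile is 17.2 kcal/mol, so that 0.8 kcal/mol lies between the two, inside the margin; the barrier in the gas phase, left as it is, lies 5.3 kcal/mol from the value computed in the conductor-like model of acetonitrile. With the geometries unchanged, a better level, ωB97M-V/def2-TZVP, gives this step a gas-phase barrier of 25.6 kcal/mol.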